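`Cc1sc(Nc2cc(Cl)cc(Cl)c2)nc1[C:4](C)=[O:3].[RuH:5]<-1<-2<-3<-4<-56(<-[NH2:1]CC[N]6S(=O)(c6ccc(cc6)C)=O)<-[cH]6[cH]1[c]2(C)[cH]5[cH]3[c]46C(C)C`

Start with the groups bonded to the metal: Ru5 holds the hydride H5 and the nitrogen N1, which carries H1. You asked: how high is the barrier for this step? Here it is, a ketone meeting a ruthenium hydride complex: `Cc1sc(Nc2cc(Cl)cc(Cl)c2)nc1[C:4](C)=[O:3].[RuH:5]<-1<-2<-3<-4<-56(<-[NH2:1]CC[N]6S(=O)(c6ccc(cc6)C)=O)<-[cH]6[cH]1[c]2(C)[cH]5[cH]3[c]46C(C)C>>Cc1sc(Nc2cc(Cl)cc(Cl)c2)nc1[C@@H:4](C)[OH:3].[Ru:5]1<-2<-3<-4<-5<-6(<-[c]7([cH]6[cH]5[c]2([cH]4[cH]37)C(C)C)C)[N](CC[NH:1]1)S(=O)(c1ccc(cc1)C)=O`

The ligands of Ru5 at the start include cymene and a tosylated ethylenediamine. The step is the reduction of a carbonyl group by a ruthenium hydride and the amine bound beside it. Arrows mark ligand atoms that lend electrons to the metal, and arrows from neighbouring carbons stand together for one side-on hold. A neural network potential named OrbMol v2 produced both geometries and energies. By the drawing, C4-H5 and O3-H1 form while Ru5-H5 and N1-H1 break. This is one step of the cycle, from a complex treated as formed. At the start and at the end the two molecules form a single complex. The aromatic ring on C4 faces the ring ligand of Ru5, and the opposite arrangement was not computed.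

The forecaster was given the structures, the type of step, the method and a remark on the start, but no number. The forecaster reasoned that the hydride H5 went to the electrophilic carbon C4 while the acidic proton H1 on N1 moved to O3, through a ring of atoms in the outer sphere, with the metal staying off the ketone. It judged that the aromatic ring on C4 made that carbon fairly electron-poor, which helped the hydride, though the ring's conjugation with the carbonyl was lost on the way. It expected a weak attraction between the carbon-hydrogen bonds of the ring ligand and the π system of the aromatic ring to stabilise the saddle point, and it held that the tosyl group made H1 more acidic and helped the other nitrogen support the electron-poor metal afterwards. It took the start for a hydrogen-bonded encounter complex with much of the attraction already in place, and it concluded that the barrier was small. It reasoned that the alcohol ended up hydrogen-bonded to an unsaturated amido complex, with strong donation from nitrogen to metal partly repaying the lost hydride bond, and it judged the reduction of such a conjugated ketone to lie a little uphill. It expected a concerted but asynchronous transfer, hydride leading and proton following, with C4-H5 still well above its final length at the transition state and Ru5-H5 only modestly stretched.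

Now to the calculation. OrbMol v2 approximates ωB97M-V/def2-TZVPD, and a small network taught at this level on like steps corrected its electronic energies. Zero-point energy is left out of the electronic energies, while a hydrogen moves in this step. Barriers count from the starting minimum, in gas-phase electronic energy. The step has to climb an 18.8 kcal/mol barrier. The barrier counts from one arrangement and conformer of the partners, and a lower one may exist. For the barrier the guess was 8.0 kcal/mol, 10.8 kcal/mol too low. Counted from the start, the final form is 7.1 kcal/mol higher, and on end minus start the forecaster offered 3.0 kcal/mol, which is 4.1 kcal/mol too low. The final complex meets an activation barrier of 11.7 kcal/mol for the way back.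

Now the geometry. At the transition state the hydride lies nearer to carbon than to the metal but still bridges both, and the proton is on the move. At the top C4-H5 reads 1.22 Å, and on C4-H5 in the transition state the forecaster offered 1.50 Å, which is 0.28 Å too long. Ru5-H5 stands at 1.96 Å at the top, and the guess for Ru5-H5 at the saddle point, 1.74 Å, was 0.22 Å too short. O3-H1 is 1.33 Å at the top, and N1-H1 reads 1.17 Å at the top. At the top O3-C4 measures 1.33 Å, and Ru5-N1 stands at 2.09 Å at the top. The angle Ru5-H5-C4 measures 146° at the top, and the angle N1-H1-O3 measures 164° at the top. The path runs through to the alcohol, and it is less sure that no ion pair, with the hydride alone moved, lies on the way behind a saddle point of its own. No bond lengths are given for the start and the end, as too few were checked.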